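Can you walk me through what happens when this thiol meets this carbonyl oxide?

Two bonds have to be made and one broken in `C[C:6](C)=[O+:2][O-:9].Fc1cc(F)cc(C[SH:8])c1>>C[C:6](C)([O:2][OH:9])[S:8]Cc1cc(F)cc(F)c1`: C6-S8 forms, O9-H8 forms, and S8-H8 breaks. C6-O2 drops to a single bond on the right-hand side.

Let us read each structure in turn. On the left stands `C[C:6](C)=[O+:2][O-:9]`. C6 carries two methyl groups and a double bond to O2, O2 bears a formal positive charge, and O9, joined to O2, bears a formal negative charge. Its partner is `Fc1cc(F)cc(C[SH:8])c1`. S8 holds H8 and a methylene group. The methylene group is joined to a six-membered ring with two fluorine atoms. The right-hand side shows `C[C:6](C)([O:2][OH:9])[S:8]Cc1cc(F)cc(F)c1`. There C6 holds S8, O2 and its two methyl groups, and O9 holds the former H8.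

The step drawn here, read from left to right, is an addition of the S-H bond of a single thiol molecule across a carbonyl oxide, computed in the gas phase.

Two conventions apply to the numbers from here on. Energies are given in electronic energy at B3LYP-D3(BJ)/def2-SVP in the gas phase and a barrier is counted from the complex of the two partners, unless something else is named. Likewise, by bond order is meant the Wiberg bond order in the IAO basis.

Now we can walk from the reactant end toward the product end. Along the path the bonds change in one stage. Where does the transition state lie? The transition state is reached at 25% of the stretch of the path in which the bonds change. How far have the bonds come at that point? Early or late is judged here by the bond orders: on average the three forming and breaking bonds have come 28% of their way at the transition state (early under 40%, late over 60%), which makes it early; the place on the way, in per cent of the stretch, is a second measure. How high is that point? The calculation gives a barrier that comes to 4.8 kcal/mol in electronic energy above the complex of the two partners at B3LYP-D3(BJ)/def2-SVP in the gas phase. Beside it stands a barrier that comes to 5.9 kcal/mol in electronic energy above the complex of the two partners at ωB97M-V/def2-TZVP//B3LYP-D3(BJ)/def2-SVP in the gas phase.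

The hydrogen H8 is shared by two of the changing bonds. How do O9-H8 and S8-H8 compare at the transition state? At the transition state, O9-H8 and S8-H8 are about equally far along. And along the whole path, do these two bonds change together or one after the other? Along the path O9-H8 and S8-H8 change together. In the calculation, O9-H8 reaches half of its change at 29% of the stretch of the path in which the bonds change, and S8-H8 reaches half of its change at 29% of that stretch. Where does C6-S8 stand by the same measure? C6-S8 reaches half of its change at 40% of that stretch.

Now take the atoms S8, H8 and O9, and read their distances at the middle of the stretch: 50% into the stretch of the path in which the bonds change, the electronic energy at B3LYP-D3(BJ)/def2-SVP in the gas phase stands at 3.3 kcal/mol below the complex of the two partners; C6-S8 is 2.53 Å long (bond order 0.55), O9-H8 is 1.02 Å long (0.68), S8-H8 is 1.97 Å long (0.22).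

Then look at C6 and S8 once more, at a point much further on: 96% into that stretch the energy stands at -17.6 kcal/mol; C6-S8 is 2.04 Å long (bond order 0.84), O9-H8 is 0.99 Å long (0.78), S8-H8 is 2.20 Å long (0.10).

The point at 96% of that stretch is not the path's end: its energy stands 9.0 kcal/mol above the minimum at the product end of the path. The step as a whole has a reaction energy of -26.6 kcal/mol in electronic energy between the minima at the two ends of the path at B3LYP-D3(BJ)/def2-SVP in the gas phase.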